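`[CH2:1]=[CH2:8].Fc1ccc([C:4](=[O:2])[O:7][OH:3])cc1`

The question: what does replacing a hydrogen on C8 by a trifluoromethyl group change in this oxygen transfer, in its barrier and at its transition state? The answer starts from the drawn structures. The hydrogen member runs `[CH2:1]=[CH2:8].Fc1ccc([C:4](=[O:2])[O:7][OH:3])cc1>>[CH2:1]1[CH2:8][O:3]1.Fc1ccc([C:4]([OH:2])=[O:7])cc1`, and the trifluoromethyl member runs `FC(F)(F)[CH:8]=[CH2:1].Fc1ccc([C:4](=[O:2])[O:7][OH:3])cc1>>FC(F)(F)[C@H:8]1[CH2:1][O:3]1.Fc1ccc([C:4]([OH:2])=[O:7])cc1`. In the acid, O3 carries H3 and is joined to O7, O7 sits on C4, and C4 also bears the fluorophenyl ring and O2 as a carbonyl oxygen. As drawn, C1-O3 forms, C8-O3 forms, H3-O2 forms, O3-H3 breaks and O3-O7 breaks. The members differ at one place: C8 carries a hydrogen in one and a trifluoromethyl group in the other, and C1 is a methylene end in both. C8 is itself a reacting atom, one that gains a bond to O3. The acid is the same in both.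

How high is the barrier in each member? Are C1-O3 and C8-O3 alike at each transition state? Where does H3 stand between O3 and O2?

Throughout, unless something else is named, an energy here is an electronic energy at ωB97M-V/def2-TZVP on geometries from B3LYP-D3(BJ)/def2-SVP in the gas phase and a barrier is counted from the separated molecules. In the calculation, from the hydrogen member to the trifluoromethyl member the barrier in electronic energy above the separated molecules at ωB97M-V/def2-TZVP//B3LYP-D3(BJ)/def2-SVP in the gas phase goes up by 4.3 kcal/mol, from 24.8 kcal/mol to 29.1 kcal/mol.

Now the transition states, one bond at a time. The group stands on C8. The bond to ask about now is C8-O3. At the saddle point, C8-O3 at the transition state of the trifluoromethyl member, 1.91 Å, is shorter than that bond at the transition state of the hydrogen member, 2.04 Å. On the methylene end, C1-O3 at the transition state of the trifluoromethyl member, 2.10 Å, is longer than that bond at the transition state of the hydrogen member, 2.04 Å. Inside each member, C1-O3 at the transition state of the hydrogen member, 2.04 Å, and C8-O3, 2.04 Å, are about the same, and C1-O3 at the transition state of the trifluoromethyl member, 2.10 Å, is longer than C8-O3, 1.91 Å.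

Then comes H3, moving from O3 to O2. For the bond to O2, H3-O2 at the transition state of the hydrogen member, 1.58 Å, is longer than that bond at the transition state of the trifluoromethyl member, 1.50 Å. Around H3 in each member, O3-H3 at the transition state of the hydrogen member, 1.02 Å, is shorter than H3-O2, 1.58 Å, and O3-H3 at the transition state of the trifluoromethyl member, 1.04 Å, is shorter than H3-O2, 1.50 Å.

Bond orders are Wiberg bond orders in the IAO basis, at B3LYP-D3(BJ)/def2-SVP. How far has each bond come? For C8-O3, the share of its change in bond order that C8-O3 has made at the transition state of the trifluoromethyl member, 43%, is larger than that at the transition state of the hydrogen member, 36%. In the pair of new bonds to O3, C1-O3 and C8-O3 are about equally far along at the transition state of the hydrogen member. For the transfer of H3, H3-O2 and O3-H3 are about equally far along at the transition state of the trifluoromethyl member. Measured against the bond to O2, C8-O3 is further along than H3-O2 at the transition state of the hydrogen member, and C8-O3 is further along than H3-O2 at the transition state of the trifluoromethyl member. Elsewhere, the two members are about the same in the O3-H3 distance, the O3-O7 distance, the share of its change in bond order that C1-O3 has made, the share of its change in bond order that H3-O2 has made, the share of its change in bond order that O3-H3 has made and the share of its change in bond order that O3-O7 has made, all at the transition state. As for the place of the saddle point on the path, the transition state is early in both members.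

At the end of the step, the reaction energy in electronic energy between the separate, relaxed molecules of the two sides at ωB97M-V/def2-TZVP//B3LYP-D3(BJ)/def2-SVP in the gas phase for the hydrogen member, -48.7 kcal/mol, and that for the trifluoromethyl member, -48.8 kcal/mol, are about the same.

Does the H3-O2 distance at the transition state go along with the barrier?

In this pair the lower barrier in electronic energy above the separated molecules at ωB97M-V/def2-TZVP//B3LYP-D3(BJ)/def2-SVP in the gas phase goes with the longer H3-O2 distance at the transition state.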